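`[CH2:6]=[NH+:2][CH2-:3].FC(F)(F)[C:8]1=[CH:9]CCCC1`

What does it do to the cycloaddition of an azomethine ylide onto a cyclohexene when the trifluoromethyl group on the alkene carbon C8 gives way to a difluoromethyl group?

The ylide `[CH2:6]=[NH+:2][CH2-:3]` has two methylene ends, C6 and C3, joined through N2. The alkene partner is `FC(F)(F)[C:8]1=[CH:9]CCCC1` in the trifluoromethyl member and `FC(F)[C:8]1=[CH:9]CCCC1` in the difluoromethyl member. In both, the fluorinated group sits directly on C8, an atom that gains a bond, and C9 next to it bears one hydrogen. The reaction as drawn is `[CH2:6]=[NH+:2][CH2-:3].FC(F)(F)[C:8]1=[CH:9]CCCC1>>FC(F)(F)[C@:8]12CCCC[C@H:9]1[CH2:3][NH:2][CH2:6]2`. Two bonds form, C6-C8 and C3-C9. C6-N2 drops to a single bond, and C8-C9 drops to a single bond. The product holds a new five-membered ring of C8, C9, C3, N2 and C6. The members differ in one atom of the group on C8: a fluorine in the one, a hydrogen in the other.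

From these structures the forecaster reasoned that the filled orbital of the ylide would meet the empty orbital of the alkene. It reasoned that a group pulling electron density out of the alkene should lower that empty orbital and speed the reaction. The forecaster argued that three carbon-fluorine bonds should pull harder than two. The forecaster thought the extra size of the trifluoromethyl group at C8 would work against this, and it judged the electronic effect the stronger of the two. It expected the trifluoromethyl member to have the lower barrier, and it guessed a definite gap between the two members.

The setting, unless another is named: electronic energy, ωB97M-V/def2-TZVP//B3LYP-D3(BJ)/def2-SVP, the gas phase, with a barrier measured from the separated molecules. On the direction of the effect, the blind forecast that the trifluoromethyl member would have the lower barrier holds: the barrier in electronic energy above the separated molecules at ωB97M-V/def2-TZVP//B3LYP-D3(BJ)/def2-SVP in the gas phase for the trifluoromethyl member, -1.1 kcal/mol, is lower than that for the difluoromethyl member, 0.7 kcal/mol. The blind forecast of 1.5 kcal/mol for the gap by which the trifluoromethyl member would lie below the other, both barriers taken in electronic energy above the separated molecules at ωB97M-V/def2-TZVP//B3LYP-D3(BJ)/def2-SVP in the gas phase, came out 0.3 kcal/mol too small, which counts as a hit. In the calculation, the barrier in electronic energy above the separated molecules at ωB97M-V/def2-TZVP//B3LYP-D3(BJ)/def2-SVP in the gas phase of the difluoromethyl member lies 1.8 kcal/mol above that of the trifluoromethyl member.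

What happens at the transition state of each member? By bond order is meant the Wiberg bond order in the IAO basis, by charge the IAO charge, at B3LYP-D3(BJ)/def2-SVP. The group stands on C8, and the bond that closes there is C6-C8. The other new bond is C3-C9. For these two bonds and for the two ends of the ylide, the two members are about the same in the share of its change in bond order that C6-C8 has made, the share of its change in bond order that C3-C9 has made, the charge on C6 and the charge on C3, all at the transition state. C3-C9 and C6-C8 are about equally far along at the transition state of the difluoromethyl member. The transition state is early in both members.

The alkene carbons come next. At the atom that bears the group, the charge on C8 at the transition state of the trifluoromethyl member, -0.11 e, is more negative than that at the transition state of the difluoromethyl member, -0.07 e. At its neighbour, the charge on C9 at the transition state of the trifluoromethyl member, -0.14 e, is more positive than that at the transition state of the difluoromethyl member, -0.17 e.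

Each step ends in its product, `FC(F)(F)[C@]12CCCC[C@H]1CNC2` for the trifluoromethyl member and `FC(F)[C@@]12CCCC[C@@H]1CNC2` for the difluoromethyl member. The reaction energy in electronic energy between the separate, relaxed molecules of the two sides at ωB97M-V/def2-TZVP//B3LYP-D3(BJ)/def2-SVP in the gas phase for the difluoromethyl member, -70.5 kcal/mol, is higher than that for the trifluoromethyl member, -71.9 kcal/mol. Finally, the barrier in electronic energy above the separated molecules at B3LYP-D3(BJ)/def2-SVP in the gas phase for the difluoromethyl member, -2.5 kcal/mol, is higher than that for the trifluoromethyl member, -3.9 kcal/mol.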